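Two bonds are at stake in `c1c(N2CCN(C(=O)c3c[n:2]c4scc(n4c3=O)C)CC2)ccc(OC)c1.[CH3:5][Cl:3]>>c1c(OC)ccc(N2CCN(C(c3c[n+:2](c4scc(n4c3=O)C)[CH3:5])=O)CC2)c1.[Cl-:3]`: N2-C5 forms and C5-Cl3 breaks. The change drawn is a substitution of halide by a pyridine-type ring nitrogen. Let us read the board slowly. The substrate has a six-membered ring carrying a ring carbonyl, fused to a five-membered ring that holds the sulfur. In the reactant, N2 is a ring nitrogen with no methyl group and no formal charge, and C5 carries three hydrogens and Cl3. In the product, N2 bears that methyl group and a formal positive charge, and Cl3 is a chloride anion. We have two neutral molecules on the left and a cation and an anion on the right.

How high is the saddle point between these two sides? One saddle point can carry several correct barriers, so which kind of energy do we quote, and from which zero?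

Let us fix our setting: numbers mean gas-phase electronic energy, measured from the separated molecules, if nothing else is said. A neural network potential named OrbMol v2 yielded both energies and geometries. Here the calculation shows a barrier that comes to 36.9 kcal/mol in electronic energy above the separated molecules. One starting conformer lies behind the barrier.

Now we step from the bare electronic energy to free energy. In the treatment after Grimme, each vibration's entropy lies between that of a harmonic oscillator and that of a free rotor, the softer vibrations nearer the rotor, while zero-point energy and enthalpy stay harmonic. On the scale of free energy (298 K, 1 atm, low modes treated after Grimme), the barrier from the separate molecules lies 11.6 kcal/mol higher than in electronic energy. Our saddle point then carries a barrier that comes to 48.5 kcal/mol in free energy above the isolated molecules.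

Where does the count begin? Two partners offer us two zeros, and we have used one of them. The electronic barrier is 2.2 kcal/mol higher from the complex of both partners than from the isolated molecules. On the board we now write a barrier that comes to 39.1 kcal/mol in electronic energy above the complex of the two partners. Beside it goes a barrier that comes to 41.1 kcal/mol in free energy above the partners' complex. The potential was trained to match ωB97M-V in def2-TZVPD.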